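`CC(C)C[S@:8]([CH2:7][CH:4]=[CH2:1])=[O:6]`

S8 carries the oxygen O6, an isobutyl group and an allyl chain joined through its methylene carbon C7 in the drawing: `CC(C)C[S@:8]([CH2:7][CH:4]=[CH2:1])=[O:6]>>CC(C)C[S:8][O:6][CH2:1][CH:4]=[CH2:7]`. As drawn, from left to right, this step is a [2,3]-sigmatropic rearrangement of an allylic sulfoxide or selenoxide (the Mislow-Evans type). The allyl chain runs from C7 through the methine carbon C4 to the terminal alkene carbon C1, which bears two hydrogens. S8 is a stereocentre in the reactant, a sulfoxide, and the product is a sulfenate ester. The bond C1-O6 forms and C7-S8 breaks. C1-C4 drops to a single bond, C4-C7 rises to a double bond, and S8-O6 drops to a single bond. At the saddle point the reacting atoms form a ring of five atoms. No structure was relaxed in a solvent model: each such model acts on the gas-phase geometries as they are; one level serves throughout, B3LYP-D3(BJ)/def2-SVP, and the energies are electronic; every barrier is taken from the reactant at its lowest located minimum. This step has a barrier of 13.0 kcal/mol in the gas phase and one of 16.1 kcal/mol in a conductor-like polarizable continuum model of acetonitrile, and the shift is +3.1 kcal/mol. Taking the 157 counted steps of the class together, the median shift of the barrier is +2.8 kcal/mol; eight of ten lie between +1.9 kcal/mol and +3.4 kcal/mol; this step is one of the counted; it lies within that span. Should a further step of the class come up, the barrier in the conductor-like model of acetonitrile is estimated as the one in the gas phase plus 2.8 kcal/mol; the margin on that is 0.9 kcal/mol, the span's greatest distance from the median; the margin tells how well the one medium's barrier can stand in for the other's, nothing on the continuum model's accuracy. Taking this step as the case, 13.0 kcal/mol plus 2.8 kcal/mol is 15.8 kcal/mol, beside 16.1 kcal/mol computed in the conductor-like model of acetonitrile, so that 0.3 kcal/mol lies between the two, inside the margin; the barrier in the gas phase, left as it is, lies 3.1 kcal/mol from the value computed in the conductor-like model of acetonitrile. On the same geometries the more reliable ωB97M-V/def2-TZVP gives this step a gas-phase barrier of 25.4 kcal/mol.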